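Start with what sits on the reacting atoms in `CC[N+:2](=[CH2:3])[O-:8].C[C:4](C1OCCO1)=[CH2:9]>>CC[N:2]1[CH2:3][CH2:9][C@@:4](C)(C2OCCO2)[O:8]1`. N2 carries an ethyl group and the formal positive charge. C3 is a bare methylene end, double-bonded to N2, and O8 on N2 carries the formal negative charge. In the other partner C9 is also a bare methylene end, while C4 carries a methyl group and a dioxolane ring. C3-C9 and O8-C4 are the new bonds, and they close a ring through N2, C3, C9, C4 and O8. C3-N2 drops to a single bond, and C9-C4 drops to a single bond.

As drawn, from left to right, this step is a 1,3-dipolar cycloaddition of a nitrone to an alkene.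

The forecaster reasoned that neither partner carried an activating group, so the two should find no special help from their orbitals. The forecaster expected the main cost to lie at C4, which should become quaternary as O8 bonds to it. Bending the nitrone and twisting the alkene should add to that cost. For the whole step, the forecaster reasoned that trading two pi bonds for two sigma bonds and a ring would release energy. It thought the new ring and the lost stabilisation of the nitrone would take some of that back.

Now for the energies. The setting, unless another is named: electronic energy, ωB97M-V/def2-TZVP//B3LYP-D3(BJ)/def2-SVP, the gas phase, with a barrier measured from the separated molecules. The saddle point stands at a barrier of 10.6 kcal/mol above the separated molecules, in electronic energy at ωB97M-V/def2-TZVP//B3LYP-D3(BJ)/def2-SVP in the gas phase. As for the height of this climb, the blind forecast of 15.5 kcal/mol for the barrier in electronic energy above the separated molecules at ωB97M-V/def2-TZVP//B3LYP-D3(BJ)/def2-SVP in the gas phase turned out 4.9 kcal/mol too high.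

A chemist planning a reaction will ask which of several figures to quote. With zero-point energy included, the figure is a barrier of 12.0 kcal/mol above the separated molecules, in electronic energy with zero-point energy at ωB97M-V/def2-TZVP//B3LYP-D3(BJ)/def2-SVP in the gas phase. Enthalpy gives a barrier of 11.4 kcal/mol above the separated molecules, in enthalpy at ωB97M-V/def2-TZVP//B3LYP-D3(BJ)/def2-SVP in the gas phase. The free energy comes next, with a barrier of 25.1 kcal/mol above the separated molecules, in free energy (harmonic, 1 atm) at ωB97M-V/def2-TZVP//B3LYP-D3(BJ)/def2-SVP in the gas phase. Treating the low modes differently yields a barrier of 25.6 kcal/mol above the separated molecules, in free energy (low modes after Grimme, 1 atm) at ωB97M-V/def2-TZVP//B3LYP-D3(BJ)/def2-SVP in the gas phase.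

The standard state of a free energy for dissolved molecules is the reference concentration at which every species is counted. With that reference in place, the harmonic treatment stands at a barrier of 23.2 kcal/mol above the separated molecules, in free energy (harmonic, 1 M) at ωB97M-V/def2-TZVP//B3LYP-D3(BJ)/def2-SVP in the gas phase. The low-mode version comes to a barrier of 23.7 kcal/mol above the separated molecules, in free energy (low modes after Grimme, 1 M) at ωB97M-V/def2-TZVP//B3LYP-D3(BJ)/def2-SVP in the gas phase.

The same geometries can also go through other methods. Side by side, the barrier in electronic energy above the separated molecules in the gas phase, always with the saddle point and the minima on both sides as optimised at B3LYP-D3(BJ)/def2-SVP, comes to 4.4 kcal/mol at B3LYP-D3(BJ)/def2-SVP, 10.4 kcal/mol at B3LYP-D3(BJ)/def2-TZVP, 11.9 kcal/mol at M06-2X/def2-TZVP, 3.6 kcal/mol at PBE0-D3(BJ)/def2-SVP and 10.6 kcal/mol at ωB97M-V/def2-TZVP. Against the method that built the geometries, from B3LYP-D3(BJ)/def2-SVP to B3LYP-D3(BJ)/def2-TZVP//B3LYP-D3(BJ)/def2-SVP the barrier, counted from the separated molecules, rises by 6.0 kcal/mol; both barriers are in electronic energy in the gas phase. Then, from B3LYP-D3(BJ)/def2-SVP to M06-2X/def2-TZVP//B3LYP-D3(BJ)/def2-SVP the barrier, counted from the separated molecules, rises by 7.5 kcal/mol; both barriers are in electronic energy in the gas phase. For the third pairing, from B3LYP-D3(BJ)/def2-SVP to PBE0-D3(BJ)/def2-SVP//B3LYP-D3(BJ)/def2-SVP the barrier, counted from the separated molecules, moves by 0.8 kcal/mol: the two values count as about the same; both barriers are in electronic energy in the gas phase.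

The path closes with a reaction energy that comes to -31.0 kcal/mol between the minima at the two ends of the path, in electronic energy at ωB97M-V/def2-TZVP//B3LYP-D3(BJ)/def2-SVP in the gas phase. The geometry method gives a reaction energy that comes to -25.4 kcal/mol between the minima at the two ends of the path, in electronic energy at B3LYP-D3(BJ)/def2-SVP in the gas phase. The step also shows a reaction energy that comes to -37.9 kcal/mol between the separate, relaxed molecules of the two sides, in electronic energy at ωB97M-V/def2-TZVP//B3LYP-D3(BJ)/def2-SVP in the gas phase. The blind forecast of -31.0 kcal/mol for the reaction energy in electronic energy between the separate, relaxed molecules of the two sides at ωB97M-V/def2-TZVP//B3LYP-D3(BJ)/def2-SVP in the gas phase turned out 6.9 kcal/mol too high.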